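Both reactions share one skeleton and one event, and you can see both in the hydrogen member: `C[C@@:2]12CC[C@@H:6]([N:9]=[N:3]1)[N:1]=[N:4]2>>C[C:2]1=[N:3][N:9]=[CH:6]CC1.[N:1]#[N:4]`. Read the labels with me. Two bridgehead carbons, C2 with its methyl group and C6 with its hydrogen, are held together by three bridges: a two-carbon chain, the nitrogen pair N3 and N9, and the nitrogen pair N1 and N4. What has to happen? C2-N4 and N1-C6 break, and N1 and N4 leave as a molecule of nitrogen. C2-N3 and C6-N9 rise to double bonds and N1-N4 to a triple bond, while N9-N3 drops to a single bond. What stays behind is a six-membered ring.

Now, what is changed? One group. Here is the phenoxy member: `C[C@:2]12[N:3]=[N:9][C@H:6](C[C@H]1Oc1ccccc1)[N:1]=[N:4]2`. The phenoxy group stands on the ring carbon joined to C2, next to a reacting atom, and no bond at that carbon forms or breaks. Between that carbon and C6 stands one methylene.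

You have a few questions to put. What does the group do to the barrier? What does it do to C2-N4, at its own end of the ring, and to N1-C6, at the other end? And where does the step end?

Take the barrier. What follows is electronic energy at ωB97M-V/def2-TZVP on geometries from B3LYP-D3(BJ)/def2-SVP in the gas phase wherever nothing else is named, with each barrier counted from the reactant at its lowest located minimum. In the calculation, from the hydrogen member to the phenoxy member the barrier in electronic energy above the reactant at its lowest located minimum at ωB97M-V/def2-TZVP//B3LYP-D3(BJ)/def2-SVP in the gas phase goes down by 1.1 kcal/mol, from 12.9 kcal/mol to 11.8 kcal/mol.

Next, the two transition states. Bond orders are Wiberg bond orders in the IAO basis, at B3LYP-D3(BJ)/def2-SVP. The phenoxy group stands beside C2. Look at C2-N4, then at N1-C6. How do the two members compare? The two members are about the same in the C2-N4 distance, the N1-C6 distance, the share of its change in bond order that C2-N4 has made and the share of its change in bond order that N1-C6 has made, all at the transition state.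

Inside each member, which bond has come further? At the transition state of the hydrogen member, C2-N4 and N1-C6 are about equally far along, and C2-N4 and N1-C6 are about equally far along at the transition state of the phenoxy member. And the lengths in the phenoxy member? C2-N4 at the transition state of the phenoxy member, 1.83 Å, is longer than N1-C6, 1.79 Å. Where on the path do you find the saddle point? The transition state is central in both members.

Where does the step end? In the calculation, the reaction energy in electronic energy between the separate, relaxed molecules of the two sides at ωB97M-V/def2-TZVP//B3LYP-D3(BJ)/def2-SVP in the gas phase for the hydrogen member, -35.4 kcal/mol, and that for the phenoxy member, -35.3 kcal/mol, are about the same.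

Set beside the difference you began with, the barrier in electronic energy above the reactant at its lowest located minimum at B3LYP-D3(BJ)/def2-SVP in the gas phase for the phenoxy member, 8.7 kcal/mol, is lower than that for the hydrogen member, 9.8 kcal/mol.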